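On seeing `[OH:6][CH3:7].OO[C:9](O)=[O:3]>>[O:6]=[CH2:7].OO[CH:9](O)[OH:3]`, the forecaster pictured a double hydrogen transfer through a ring of six atoms. Partner A is `[CH3:7][OH:6]`, which bears H6, H7, O6 and C7, and partner B is `[O:3]=[C:9](O)OO`, which bears O3 and C9. I read the drawing and commit to it. H6 leaves O6 for C9. H7 leaves C7 for O3. H6-C9 forms and H7-O3 forms, while O6-H6 and C7-H7 break. C7-O6 rises to a double bond. C9-O3 drops to a single bond.

The forecaster reasoned that the polarity would be awkward. It argued that H6 would have to reach the carbonyl carbon C9 with hydride character. It reasoned that H7 would have to reach O3 as a proton from a carbon-hydrogen bond that was not acidic. The forecaster thought the groups on C9 would do little to help. It expected O6 to help C7 somewhat as H7 departed. That help should fall short of offsetting the mismatched charge flow. The forecaster concluded that the barrier should carry the cost of this mismatch.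

Next came the position of the saddle point. The forecaster reasoned that the step should be endothermic overall. It expected a carbonyl to become a tetrahedral centre and strong bonds to break. It concluded that the transition state should be late. It expected both hydrogens to be advanced there. It expected C7-H7 to be clearly stretched. It expected H6-C9 to stay somewhat long, since the hydride-type arrival at carbon should lag the proton motion.

Now I leave the forecast and go to the calculation. I begin with the shape of the path. The path has a single stage. The saddle point carries a single imaginary frequency of 1900i cm-1.

How high is it? I turn to energies: the level is M06-2X/def2-TZVP//B3LYP-D3(BJ)/def2-SVP in the gas phase and the energies are given in electronic energy, unless something else is named; a barrier is counted from the separated molecules. On the geometries optimised at B3LYP-D3(BJ)/def2-SVP, the saddle point's and those of the minima on both sides, the barrier in electronic energy above the separated molecules in the gas phase comes to 65.4 kcal/mol at B3LYP-D3(BJ)/def2-SVP, 79.5 kcal/mol at ωB97M-V/def2-TZVP and 78.5 kcal/mol at M06-2X/def2-TZVP. The blind forecast of 50.0 kcal/mol for the barrier in electronic energy above the separated molecules at M06-2X/def2-TZVP//B3LYP-D3(BJ)/def2-SVP in the gas phase lies 28.5 kcal/mol under the calculated value. The step as drawn comes with a reaction energy of 21.5 kcal/mol in electronic energy between the separate, relaxed molecules of the two sides at M06-2X/def2-TZVP//B3LYP-D3(BJ)/def2-SVP in the gas phase.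

What does the saddle point cost each partner? I split it into its two pieces of structure. The electronic distortion energy of partner B at B3LYP-D3(BJ)/def2-SVP in the gas phase, 31.8 kcal/mol, is smaller than that of partner A, 56.6 kcal/mol. Set against those stands an electronic interaction energy of -23.1 kcal/mol between the two distorted partners at the transition state at B3LYP-D3(BJ)/def2-SVP in the gas phase. I also look at the frontier orbitals of the two partners. The gap from the HOMO of partner B to the LUMO of partner A at B3LYP-D3(BJ)/def2-SVP, 9.9 eV, is larger than the gap from the HOMO of partner A to the LUMO of partner B at B3LYP-D3(BJ)/def2-SVP, 6.4 eV.

Now the bonds, one at a time. I take the breaking carbon-hydrogen bond. The optimised structures have a C7-H7 distance of 1.10 Å at the reactant end of the path and a C7-H7 distance of 1.44 Å at the transition state. The forecast of 1.40 Å for C7-H7 is 0.04 Å shorter than the calculated value and counts as a hit.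

Next I take the new bond to carbon. The calculation has an H6-C9 distance of 1.11 Å at the product end of the path and an H6-C9 distance of 1.35 Å at the transition state. The forecast of 1.45 Å for H6-C9 is 0.10 Å longer than the calculated value and counts as a hit.

Two bonds remain, both to oxygen. The oxygen that gives up its hydrogen shows an O6-H6 distance of 0.97 Å at the reactant end of the path and an O6-H6 distance of 1.18 Å at the transition state. The oxygen that receives one shows an H7-O3 distance of 1.15 Å and an H7-O3 distance of 0.97 Å at the product end of the path.

Lengths alone leave me short of a measure, so I move to bond orders. Bond orders are Wiberg bond orders in the IAO basis and charges are IAO charges, at B3LYP-D3(BJ)/def2-SVP. The bond order of H6-C9 at the transition state, 0.40, is smaller than that of H7-O3, 0.54. The bond order of C7-H7 at the transition state, 0.34, is smaller than that of O6-H6, 0.50. The two carbon-oxygen bonds in the ring stand at a bond order of 1.32 for C7-O6 at the transition state and a bond order of 1.27 for C9-O3.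

I check the two travelling hydrogens as well. One has H6 with a charge of 0.35 e at the reactant end of the path and H6 with a charge of 0.21 e at the transition state. The other has H7 with a charge of 0.14 e at the reactant end of the path and H7 with a charge of 0.27 e at the transition state.

How far has each bond come? H6-C9 has covered 44% of the way to its product bond order. O6-H6 has covered 42% of the way to its product bond order. H7-O3 has covered 64% of the way to its product bond order. C7-H7 has covered 64% of the way to its product bond order. The four forming and breaking bonds have made 54% of their change in bond order on average. As for the place of the saddle point on the path, the blind forecast that the transition state would be late does not hold: this is a central transition state.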